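As a bench chemist I start with the groups on the drawing, `C=C/[C:1](C(C)(C)C)=[CH:2]\[CH:6]=[CH:5]/[CH3:3]>>C=C[C@@H:1](C(C)(C)C)/[CH:2]=[CH:6]\[CH:5]=[CH2:3]`: C1 carries a tert-butyl group and a vinyl group and has a double bond to C2, while H3 sits on the methyl carbon C3, which is attached to C5. H3-C3 breaks and H3-C1 forms, while C3-C5 and C6-C2 each rise to a double bond and C5-C6 and C2-C1 each drop to a single bond. In the product, C1 is a tetrahedral carbon holding the former H3, the tert-butyl group, the vinyl group and a chain that now ends in a methylene at C3.

As drawn, from left to right, this step is a [1,5]-sigmatropic hydrogen shift.

The forecaster expected a barrier slightly under that of an unsubstituted pentadiene shift because a tetrahedral C1 would give the tert-butyl group more room. A reaction running uphill was expected too, since the loss of triene conjugation and of alkene substitution should outweigh what the tetrahedral C1 would release.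

To put a figure on the climb, we need to fix how it is counted. Here the level is ωB97M-V/def2-TZVP//B3LYP-D3(BJ)/def2-SVP in the gas phase, energies are told in electronic energy and a barrier is measured from the reactant at its lowest located minimum, save where something else is named. The hydrogen shift faces a barrier that comes to 41.9 kcal/mol in electronic energy above the reactant at its lowest located minimum at ωB97M-V/def2-TZVP//B3LYP-D3(BJ)/def2-SVP in the gas phase. The blind forecast of 34.0 kcal/mol for the barrier in electronic energy above the reactant at its lowest located minimum at ωB97M-V/def2-TZVP//B3LYP-D3(BJ)/def2-SVP in the gas phase lies 7.9 kcal/mol under the calculated value.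

Where does that count start? The minimum at the reactant end of the path is a starting point of its own, and from there the calculation has a barrier that comes to 39.2 kcal/mol in electronic energy above the minimum at the reactant end of the path at ωB97M-V/def2-TZVP//B3LYP-D3(BJ)/def2-SVP in the gas phase.

Next, the same structures go through other methods. With the saddle point and the minima on both sides kept as optimised at B3LYP-D3(BJ)/def2-SVP, the barrier in electronic energy above the reactant at its lowest located minimum in the gas phase comes to 39.1 kcal/mol at B3LYP-D3(BJ)/def2-SVP, 41.2 kcal/mol at ωB97X-D/6-311+G(d,p), 41.9 kcal/mol at ωB97X-D/def2-TZVP and 41.9 kcal/mol at ωB97M-V/def2-TZVP. Set against the starting method, from B3LYP-D3(BJ)/def2-SVP to ωB97X-D/6-311+G(d,p)//B3LYP-D3(BJ)/def2-SVP the barrier, counted from the reactant at its lowest located minimum, rises by 2.1 kcal/mol; both barriers are in electronic energy in the gas phase. Likewise, from B3LYP-D3(BJ)/def2-SVP to ωB97X-D/def2-TZVP//B3LYP-D3(BJ)/def2-SVP the barrier, counted from the reactant at its lowest located minimum, rises by 2.8 kcal/mol; both barriers are in electronic energy in the gas phase.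

Now for where the step leads. The shift ends with a reaction energy of 3.0 kcal/mol in electronic energy between the reactant and the product, each at its lowest located minimum at ωB97M-V/def2-TZVP//B3LYP-D3(BJ)/def2-SVP in the gas phase. The blind forecast of 6.0 kcal/mol for the reaction energy in electronic energy between the reactant and the product, each at its lowest located minimum at ωB97M-V/def2-TZVP//B3LYP-D3(BJ)/def2-SVP in the gas phase lies 3.0 kcal/mol over the calculated value. The path itself has a reaction energy of 2.9 kcal/mol in electronic energy between the minima at the two ends of the path at ωB97M-V/def2-TZVP//B3LYP-D3(BJ)/def2-SVP in the gas phase. The optimising method gives a reaction energy of 4.0 kcal/mol in electronic energy between the minima at the two ends of the path at B3LYP-D3(BJ)/def2-SVP in the gas phase.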